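`F[C:1][Cl:2].COC[SiH3:4]`

What is the barrier of this step, and which numbers can that one word stand for?

The carbon C1 on the left carries a fluorine and the chlorine Cl2; the silicon Si4 carries H4, two further hydrogens and a methoxymethyl group: `F[C:1][Cl:2].COC[SiH3:4]>>COC[SiH2:4][C@H:1](F)[Cl:2]`. Read from the drawing, C1-Si4 and C1-H4 form, and Si4-H4 breaks. As drawn, from left to right, this step is an insertion of a singlet carbene into the Si-H bond of a hydrosilane.

Three questions are open. How high does the saddle point lie above the starting molecules? How does that height change from one kind of energy to the next? And what happens when the count starts somewhere else?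

What follows is electronic energy at ωB97M-V/def2-TZVP on geometries from B3LYP-D3(BJ)/def2-SVP in the gas phase, with each barrier counted from the separated molecules, wherever nothing else is named. The calculation finds a barrier that comes to 5.9 kcal/mol above the separated molecules, in electronic energy at ωB97M-V/def2-TZVP//B3LYP-D3(BJ)/def2-SVP in the gas phase.

Zero-point energy is the vibrational energy that a molecule keeps even in its lowest vibrational state. With that term included, the step shows a barrier that comes to 6.9 kcal/mol above the separated molecules, in electronic energy with zero-point energy at ωB97M-V/def2-TZVP//B3LYP-D3(BJ)/def2-SVP in the gas phase. The next kind of energy brings a barrier that comes to 6.3 kcal/mol above the separated molecules, in enthalpy at ωB97M-V/def2-TZVP//B3LYP-D3(BJ)/def2-SVP in the gas phase. Then comes a barrier that comes to 18.4 kcal/mol above the separated molecules, in free energy (harmonic, 1 atm) at ωB97M-V/def2-TZVP//B3LYP-D3(BJ)/def2-SVP in the gas phase. A second treatment of the vibrations gives a barrier that comes to 19.1 kcal/mol above the separated molecules, in free energy (low modes after Grimme, 1 atm) at ωB97M-V/def2-TZVP//B3LYP-D3(BJ)/def2-SVP in the gas phase.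

The standard state is the remaining choice. For the harmonic treatment, the step now has a barrier that comes to 16.5 kcal/mol above the separated molecules, in free energy (harmonic, 1 M) at ωB97M-V/def2-TZVP//B3LYP-D3(BJ)/def2-SVP in the gas phase. For the second treatment, the same saddle point carries a barrier that comes to 17.2 kcal/mol above the separated molecules, in free energy (low modes after Grimme, 1 M) at ωB97M-V/def2-TZVP//B3LYP-D3(BJ)/def2-SVP in the gas phase.

Where else can the count begin? A second zero gives the step a barrier that comes to 7.6 kcal/mol above the complex of the two partners, in electronic energy at ωB97M-V/def2-TZVP//B3LYP-D3(BJ)/def2-SVP in the gas phase. The same zero yields a barrier that comes to 10.1 kcal/mol above the complex of the two partners, in free energy (low modes after Grimme, 1 M) at ωB97M-V/def2-TZVP//B3LYP-D3(BJ)/def2-SVP in the gas phase.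

How far apart do the two zeros lie on the geometry level? Counted from the complex of the two partners the barrier in electronic energy at B3LYP-D3(BJ)/def2-SVP in the gas phase is 2.6 kcal/mol higher than counted from the separated molecules. Keep basis-set superposition in mind: with a double-zeta basis, partners that sit close use each other's basis functions, so the complex and the saddle point both come out a few kcal/mol too low relative to the separated molecules.

Where does the step lead? The path ends with a -67.8 kcal/mol reaction energy between the minima at the two ends of the path, in electronic energy at B3LYP-D3(BJ)/def2-SVP in the gas phase. The path also shows a -66.7 kcal/mol reaction energy between the minima at the two ends of the path, in electronic energy at ωB97M-V/def2-TZVP//B3LYP-D3(BJ)/def2-SVP in the gas phase.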